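`C[Se@:4](=[O:8])[C:9](C)(C)[CH2:2]c1c(F)c(F)c(F)c(F)c1F`

Which bonds change in this step, and what stands at its reacting atoms? Two methyl groups on C9, one methyl group on Se4 and a pentafluorophenyl ring on C2 are the groups at the reacting atoms of `C[Se@:4](=[O:8])[C:9](C)(C)[CH2:2]c1c(F)c(F)c(F)c(F)c1F>>C[Se:4][OH:8].C[C:9](C)=[CH:2]c1c(F)c(F)c(F)c(F)c1F`. The step drawn here, read from left to right, is a selenoxide syn elimination. The reactant, `C[Se@:4](=[O:8])[C:9](C)(C)[CH2:2]c1c(F)c(F)c(F)c(F)c1F`, is one molecule whose selenium atom Se4 is drawn as a stereocentre, with a double bond to the oxygen O8 and a single bond to C9. C2 is a methylene carbon: its two hydrogens are H2 and one unlabelled atom, and its other bonds go to C9 and to the ring. C9 holds no hydrogen. Read along the bonds of the reactant, the reacting atoms form an open chain: O8, Se4, C9, C2, H2. The C2-H2 bond breaks, and H2 passes to O8, where the H2-O8 bond forms. The C9-Se4 bond breaks as well, which separates the molecule into two products. C2-C9 rises to a double bond. One product, `C[Se:4][OH:8]`, has O8 bearing the former H2, and its selenium-oxygen bond is drawn single. Se4 is no longer drawn as a stereocentre there. The other product, `C[C:9](C)=[CH:2]c1c(F)c(F)c(F)c(F)c1F`, is an alkene whose C2 end bears one hydrogen and the ring. Every structure stays as optimised in the gas phase; a solvent model changes the energy alone; as its zero a barrier has the reactant at its lowest located minimum; all barriers rest on electronic energies from B3LYP-D3(BJ)/def2-SVP. The barrier of this step is 16.4 kcal/mol in the gas phase, 17.3 kcal/mol in a conductor-like polarizable continuum model of toluene, a shift of +0.9 kcal/mol with the change of medium. Taking the 134 counted steps of the class together, a median shift of +1.1 kcal/mol is found, and a span of +0.4 kcal/mol to +1.5 kcal/mol for eight of ten; this step is one of the counted; it lies within that span. When a further step of the class is taken up, its barrier in the gas phase plus 1.1 kcal/mol stands for the one in the conductor-like model of toluene; the margin that goes with the estimate is 0.7 kcal/mol, the span's greatest distance from the median; that margin is on the change of medium alone; at 0.7 kcal/mol the margin is over half of the median's 1.1 kcal/mol: the rule says which way the barrier shifts rather than how far. For the step at hand, 16.4 kcal/mol plus 1.1 kcal/mol gives 17.5 kcal/mol; computed in the conductor-like model of toluene, the barrier is 17.3 kcal/mol, so that 0.2 kcal/mol lies between the two, inside the margin; the barrier in the gas phase, left as it is, lies 0.9 kcal/mol from the value computed in the conductor-like model of toluene. B3LYP-D3(BJ)/def2-SVP puts this step's gas-phase barrier too low: on the same geometries ωB97M-V/def2-TZVP gives 24.1 kcal/mol.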